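What can be read off before anything is computed? The reaction as drawn is `C=[CH:8][CH2:2]/[C:4](C)=[N:1]/N>>C=[CH:8][N:1](N)[C:4](C)=[CH2:2]`. In the reactant, C4 carries a methyl group and is doubly bonded to N1, and N1 carries an amino group. C2 is a methylene carbon between C4 and C8, and C8 is the inner carbon of a vinyl group. In the product, that vinyl group sits on N1, which still bears its amino group, and C4 keeps its methyl group. So the vinyl group has moved from C2 to N1. The methyl group on C4 and the amino group on N1 keep their bonds in this step.

Which bonds have to change? C8-N1 forms and C2-C8 breaks. C2-C4 rises to a double bond, and C4-N1 drops to a single bond. At the transition state the reacting atoms form a ring of four atoms.

What would one look for from the structures alone? The forecaster reasoned that this shift would have no favourable cyclic overlap of orbitals, and it expected a barrier above ordinary pericyclic values. The forecaster reasoned that C8 would start far from N1 and would have to swing around C4. The forecaster concluded that C2-C8 would have to stretch before C8 could reach N1. It expected C2-C8 to lead and C8-N1 to trail, in a profile of two visible stages through a single transition state. The forecaster judged that this transition state would sit midway between reactant and product.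

Reasoning of that sort needs testing. What has to be known is how high the saddle point stands, where it lies on the path, and in what order the bonds move. The terms come first. What follows is electronic energy at B3LYP-D3(BJ)/def2-SVP in the gas phase wherever nothing else is named, with each barrier counted from the minimum at the reactant end of the path. The charges are IAO charges and the bond orders are of Wiberg's kind, in the IAO basis.

The atom to watch is C8, which stands between C2 and N1. Each of its two bonds can be read by length and by bond order at any point of the path. In the calculation, 51% into the stretch of the path in which the bonds change, the electronic energy at B3LYP-D3(BJ)/def2-SVP in the gas phase stands at 68.1 kcal/mol above the minimum at the reactant end of the path; C8-N1 is 1.56 Å long (bond order 0.75), C2-C8 is 1.79 Å long (0.71).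

Where, then, is the saddle point itself? The transition state lies at 54% of the stretch of the path in which the bonds change. As for its place between the two ends, the blind forecast that the transition state would be central holds: judged by how far the bond changes have come, the transition state is central.

How high is it, and is one level enough to trust? The climb there comes out as a barrier of 68.4 kcal/mol in electronic energy above the minimum at the reactant end of the path at B3LYP-D3(BJ)/def2-SVP in the gas phase. Beside it stands a barrier of 70.5 kcal/mol in electronic energy above the minimum at the reactant end of the path at ωB97M-V/def2-TZVP//B3LYP-D3(BJ)/def2-SVP in the gas phase. The blind forecast of 50.0 kcal/mol for the barrier in electronic energy above the minimum at the reactant end of the path at B3LYP-D3(BJ)/def2-SVP in the gas phase was 18.4 kcal/mol too low.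

Do the two bonds on C8 change together, or one after the other? A single point cannot say, so each bond has to be followed along the stretch on its own. C8-N1 is half changed at 40% of the stretch of the path in which the bonds change, and C2-C8 is half changed at 60% of that stretch. At the transition state, C2-C8 is less advanced than C8-N1. Concerning the sequence, the blind forecast that C2-C8 would change before C8-N1 along the path does not hold: along the path C2-C8 lags behind C8-N1. The forecast that the path would run in two stages does not hold: the path runs in one stage.

And past the saddle point, what is left of the old bond from C8 to C2, and how firm is the new one to N1? On the computed path, 74% into the stretch of the path in which the bonds change, the electronic energy at B3LYP-D3(BJ)/def2-SVP in the gas phase stands at 54.4 kcal/mol above the minimum at the reactant end of the path; C8-N1 is 1.46 Å long (bond order 0.98), C2-C8 is 2.15 Å long (0.22).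

At 74% of that stretch the path is not yet at its end: the energy there lies 49.3 kcal/mol above the minimum at the product end of the path. The calculation gives a 5.1 kcal/mol reaction energy in electronic energy between the minima at the two ends of the path at B3LYP-D3(BJ)/def2-SVP in the gas phase.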